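`[CoH:3]<-1(<-[C-]#[O+])(<-[C-:1]#[O+])(<-[P:6](C)(C)c2ccccc2)<-[CH:2](CNc2nc(SC)nc3ncccc23)=[CH2:4]1`

Around the metal Co3 sit the hydrogen H3 and the alkene C2-C4, and C2 carries a side chain that ends, through an amine, in a fused pyridopyrimidine with a methylthio group: `[CoH:3]<-1(<-[C-]#[O+])(<-[C-:1]#[O+])(<-[P:6](C)(C)c2ccccc2)<-[CH:2](CNc2nc(SC)nc3ncccc23)=[CH2:4]1>>[Co:3](<-[P:6](C)(C)c1ccccc1)(<-[C-:1]#[O+])([CH2:4][CH2:2]CNc1c2cccnc2nc(n1)SC)<-[C-]#[O+]`

In the starting complex Co3 carries dimethylphenylphosphine and two carbon monoxide ligands. An arrow in the drawing marks a ligand atom that lends electrons to the metal, and arrows from neighbouring carbons stand for one side-on hold. In kind, the step is an insertion of an alkene into a cobalt-hydrogen bond that gives the linear alkyl. In the end structure C4 is bonded to Co3 as a methylene group, C2-C4 is a single bond, and the phosphine and the carbonyl groups remain on the metal. C2-H3 forms while Co3-H3 and Co3-C2 turn into an agostic contact. The drawing leaves it out, but at the end H3 and C2 are still held by Co3, an agostic contact.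

The drawing leaves several matters open. How does the alkene lie against the bond Co3-H3 as the step begins? Where does P6 stand relative to H3? Which spin state do the points carry? How far has H3 travelled towards C2 at the top of the barrier, and has the metal begun to let go of C2 at that stage? How much energy does the passage cost, and which end of the step lies lower?

The coordinates and energies were produced by a neural network potential named OrbMol v2; OrbMol v2 was fitted to ωB97M-V/def2-TZVPD, and a small network taught at this level on similar steps corrected geometries and energies alike. All three points were treated with paired spins, as a singlet. At the start the alkene lies across the line from Co3 to H3, and at the saddle point it is still partly turned. On Co3, P6 starts beside H3, and at the end it still stands beside H3.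

Take the moving hydrogen first. Co3-H3 is 1.49 Å at the top of the barrier, against 1.47 Å in the starting form and 1.76 Å in the final form. At the top of the barrier C2-H3 is 1.63 Å, in the final form 1.16 Å. Next comes the carbon that leaves the metal. Co3-C2 passes from 2.05 Å in the starting form to 2.10 Å at the top of the barrier and to 2.23 Å in the final form. The alkene unit follows. In the starting form C2-C4 is 1.39 Å, at the top of the barrier 1.41 Å, in the final form 1.50 Å. At the top of the barrier Co3-C4 is 2.06 Å, in the final form 1.95 Å. Among the spectator ligands, the carbonyl group at C1 serves as a marker. Co3-C1 passes from 1.81 Å in the starting form to 1.77 Å at the top of the barrier and to 1.78 Å in the final form. Angles describe the atoms that take part in the transfer. At the top of the barrier the angle C4-Co3-H3 comes to 86°, and at the top of the barrier the angle Co3-H3-C2 comes to 84°.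

Now the energies. Barriers count from the starting minimum, as gas-phase electronic energy. The passage from the starting form to the final form crosses an 11.3 kcal/mol barrier. The path was followed from a single starting conformer. The end minus the start is 0.6 kcal/mol, too little to call one the lower. Electronic energies contain no zero-point energy, while a hydrogen moves in this step. One arrangement of the ligands was computed. No other reactive group of the molecule was tried. Only this step of the cycle was computed. The drawing fixed which carbon ends on cobalt, and the calculation did not choose it.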